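Which bonds have to be made and broken in `CC(=O)[C:9]#[N+:7][N-:6]C.Cl[C:4]#[CH:1]>>CC(=O)[c:9]1[n:7][n:6](C)[cH:1][c:4]1Cl`, and how far apart do two kinds of calculation put its barrier?

The step drawn here, read from left to right, is a 1,3-dipolar cycloaddition of a nitrile imine to an alkyne.

Two bonds have to be made: C9-C4 and N6-C1. Neither exists in the starting molecules. No bond breaks outright; what gives way is bond order, in C9-N7 and in C4-C1, each drawn as a triple bond on the left of the arrow.

Look at the nitrile imine. Its reacting chain has three atoms, running C9, N7, N6. C9 carries an acetyl group and is triply bonded to N7, which bears the formal positive charge. N7 is singly bonded to N6, which bears the formal negative charge and a methyl group.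

The other molecule is chloroacetylene, an alkyne of two carbons. C4 bears the chlorine atom and C1 bears the hydrogen atom.

The two molecules meet end to end, and the drawing fixes the pairing. C9, the acetyl end of the chain, is joined to the chlorine-bearing C4. N6, the methyl end, is joined to the hydrogen-bearing C1. The middle atom, N7, takes no new partner and keeps its two neighbours, C9 and N6.

What is new in the product is a neutral five-membered ring, a pyrazole, made of C9, N7, N6, C1 and C4, with both formal charges gone. C9, C4, C1 and N6 each had two neighbours, and each now has a third.

Both barriers are electronic energies in the gas phase, counted from the separated molecules, on geometries from B3LYP-D3(BJ)/def2-SVP. -6.1 kcal/mol: by so much this step's barrier moves from B3LYP/def2-SVP, 13.0 kcal/mol, to B3LYP-D3(BJ)/def2-SVP, 6.9 kcal/mol. In its class, 103 steps computed alike, the same change comes to -5.8 kcal/mol in the median and to between -7.5 kcal/mol and -4.8 kcal/mol in eight of ten: this step lies inside that span. A next step of this class computed alike: its barrier at B3LYP/def2-SVP plus the class's median, give or take 1.7 kcal/mol, is what to expect at B3LYP-D3(BJ)/def2-SVP: it held in eight of ten or more of these steps. For this step too the sum came within the allowance: 7.2 kcal/mol, 0.3 kcal/mol from its barrier at B3LYP-D3(BJ)/def2-SVP; with nothing added the two barriers lie 6.1 kcal/mol apart; this step is itself among the 103 steps counted.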